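Good morning, everyone, and look at the reaction on the board: `[C@@H](/[CH:6]=[N:1]/c1ccc(F)cc1)(CC(C)(C)C)NC(OC(C)(C)C)=O.C1CC[C:9]([N:4]2CCC[C@H]2[C:10]([OH:7])=O)=[CH:2]C1>>N(C(=O)OC(C)(C)C)[C@@H](CC(C)(C)C)[C@@H:6]([C@@H:2]1CCCC/[C:9]1=[N+:4]1\[C@@H](CCC1)[C:10](=O)[O-:7])[NH:1]c1ccc(F)cc1`.

The forecaster thought that the acid on the proline ring would hold the imine close to the enamine in a cyclic arrangement. It reasoned that the acid would activate the imine as the new bond develops. In the gas phase, charge separation was expected to go unsupported. The forecaster argued that the charge gathering on N1 would be prohibitive without the proton. In kind, the step is an addition of a proline enamine to an imine.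

What can you read off the drawing yourself? On the left H7 is bonded to O7, and on the right it is bonded to N1. A new bond joins C6 to C2, and the product carries a positive charge on N4 and a negative charge on O7.

So where should the bonds stand at the transition state? The forecaster reasoned that an unstabilised zwitterion was forming, so the transition state should not be very early. It expected C6-C2 to be a long but fairly advanced partial bond. And the proton? The forecaster thought that N1 should be a good base once it gains electron density. It expected the proton to have begun moving. H7-O7 should be only moderately stretched, and the main transfer should come after carbon-carbon bond formation or finish just after it. What about the height of the step? The forecaster judged that tightening of the cyclic structure and the loss of soft modes should add free energy on top of the electronic barrier.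

Now open the calculation. The zero is the partners' complex, in gas-phase free energy (low modes treated after Grimme, at 298 K and 1 atm). Behind the structures and energies stands a neural network potential, OrbMol v2. How high is the step? For this reaction you get a barrier of 18.8 kcal/mol. The blind forecast of 15.0 kcal/mol for the barrier turned out 3.8 kcal/mol too low. Beside it stands a 1.7 kcal/mol reaction energy, between the two end minima. The start is one located arrangement of the partners, in one conformer, which need not be the lowest.

Where does the carbon-carbon bond stand? Take C6 and C2: the calculation locates a C6-C2 distance of 2.28 Å at the transition state. As to that new bond, the guess of 2.05 Å for C6-C2 proved 0.23 Å too short. Next comes a C6-C2 distance of 1.58 Å at the end of the path.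

How far have the bonds changed? The Wiberg bond orders come from GFN2-xTB. The new bond shows a C6-C2 bond order of 0.32 at the saddle. The neighbouring bonds in the enamine part carry a C9-C2 bond order of 1.40 and an N4-C9 bond order of 1.33. The imine bond shows a C6-N1 bond order of 1.40, and the carboxyl group shows an O7-C10 bond order of 1.42.

Now the proton. On the nitrogen side you read an N1-H7 distance of 1.05 Å in the transition structure, then an N1-H7 distance of 1.02 Å at the product end of the path. The two contacts of H7 carry an N1-H7 bond order of 0.81 at the saddle point and an H7-O7 bond order of 0.09. On the oxygen side, compare an H7-O7 distance of 0.99 Å at the path's start with H7-O7 measuring 1.67 Å in the transition state. The guess of 1.15 Å for H7-O7 ended up 0.52 Å too short. The potential mimics ωB97M-V with def2-TZVPD. The energy of the saddle point was lowered by three tenths of a kcal/mol, a correction fitted to DFT on similar steps.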